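`COC(=O)[C:4](C#N)=[N+:3]=[N-:1].CC(=O)O[CH:2]=[CH2:7]`

The ring of five reacting atoms at the saddle point, C4, N3, N1, C2 and C7, is assembled in the reaction `COC(=O)[C:4](C#N)=[N+:3]=[N-:1].CC(=O)O[CH:2]=[CH2:7]>>COC(=O)[C@@:4]1(C#N)[N:3]=[N:1][C@H:2](OC(C)=O)[CH2:7]1`. As drawn, from left to right, this step is a 1,3-dipolar cycloaddition of a diazo compound to an alkene. The diazo compound is `COC(=O)[C:4](C#N)=[N+:3]=[N-:1]`: a chain of three atoms, C4, N3 and N1, with a formal positive charge on the central N3 and a formal negative charge on the terminal N1. C4 carries no hydrogen; its two substituents are a cyano group and a methyl ester, each joined to C4 through its own carbon atom. The alkene is vinyl acetate, `[CH2:7]=[CH:2]OC(C)=O`. Its two carbon atoms differ as drawn: C2 bears one hydrogen and the acetate oxygen, and C7 is a methylene end with two hydrogens.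

Two bonds form between the two molecules. C4-C7 forms, joining the substituted carbon of the diazo compound to the methylene end of the alkene. N1-C2 forms, joining the terminal nitrogen to the carbon that bears the acetate oxygen. C4-N3 drops to a single bond, and C7-C2 drops to a single bond. N3-N1 is drawn as a double bond on both sides of the arrow. The formal charges on N3 and N1 are absent from the drawn product, `COC(=O)[C@:4]1(C#N)[CH2:7][C@@H:2](OC(C)=O)[N:1]=[N:3]1`, a neutral ring of five atoms: three carbons and two adjacent nitrogens, in the sequence C4, N3, N1, C2, C7, closed by the bond from C7 to C4. All atoms of both molecules stay in this product, and nothing leaves. Read around the ring, C4 and C2 are linked through C7 on one side and through N3 and N1 on the other. C4 now bears the cyano group, the methyl ester, N3 and C7. C2 bears its hydrogen, the acetate oxygen, N1 and C7. C7 keeps its two hydrogens, and N3 and N1 carry no substituent. The product is drawn with a defined configuration at C4 and at C2, each of which bears four different groups.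

At B3LYP-D3(BJ)/def2-SVP in the gas phase: electronic energies, counted from the complex of the two partners; a bond's progress is the share made of its change in Wiberg bond order between the path's two ends. 23.0 kcal/mol is the barrier, -18.1 kcal/mol the reaction energy. The saddle point has C4-C7 at 2.20 Å (bond order 0.36) and N1-C2 at 2.13 Å (bond order 0.37). There the two forming bonds have come 38% of their way on the mean; in its class, 657 steps computed alike, the median is 34% and eight of ten lie between 27% and 39%: this step lies at the upper edge of that span, within a point of its end. Up to a reaction energy of -23.3 kcal/mol, their median, these steps make up the more downhill half, with saddle points at a median of 32%; the other half at 37%: in this class the bonds have come less far at the saddle points of the more downhill steps; this step is of the less downhill half. Beside two other classes computed alike, from the most downhill on, each with its median reaction energy and the median of how far the bonds have come at its saddle points: a 1,3-dipolar cycloaddition of an azimine to an alkyne, 158 steps: -51.5 kcal/mol, 30%; this step's class, 657 steps: -23.3 kcal/mol, 34%; a retro-Diels-Alder loss of an alkyne from a 7-oxanorbornadiene to a furan, 90 steps: +11.2 kcal/mol, 60%. On a next step of this step's class allow for 7 points to either side of the class's median: eight of ten or more of its steps lie within that; less far the more downhill that next step is. For steps of this kind the more reliable ωB97M-V/def2-TZVP puts the reaction energy about 8 kcal/mol lower than B3LYP-D3(BJ)/def2-SVP does, which would make it about -26 kcal/mol for this step. At ωB97M-V/def2-TZVP the median reaction energy for this step's class would be about -31 kcal/mol in place of -23.3 kcal/mol.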